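Start with what sits around the reacting atoms in `C[Si](C)(C)c1cn[c:8]([N:3]=[N+:5]=[N-:1])[n:6]c1>>C[Si](C)(C)c1cn[c:8]2[n:3][n:5][n:1][n:6]2c1`. You have a six-membered ring with two ring nitrogens. C8 stands between them, and one of them is N6. C8 carries an azide chain that runs N3, N5, N1, and a trimethylsilyl group stands on the ring carbon opposite C8. Which bonds have to change? The drawing asks for one new bond, N6-N1, and for none to break. The product `C[Si](C)(C)c1cnc2nnnn2c1` carries a five-membered ring fused to the six-membered one.

As drawn, from left to right, this step is an azide-tetrazole ring closure.

What would you expect from the structures alone? The forecaster reasoned that the azide would have to bend away from linearity to bring N1 toward N6. It argued that this bending should be the main cost of the barrier. N6 was expected to be only a moderate nucleophile, with the second ring nitrogen pulling density away from it. The trimethylsilyl group was thought to be a spectator. The forecaster judged that the bending and the moderate nucleophile would fix the height of the barrier. The forecaster pictured the forming N6-N1 distance as short of van der Waals contact but longer than a nitrogen-nitrogen single bond.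

Now go to the saddle point, which has a single imaginary frequency of 298i cm-1. A word on terms: the charges are IAO charges and the bond orders are of Wiberg's kind, in the IAO basis, at B3LYP-D3(BJ)/def2-SVP. The structure shows N6-N1 at 1.95 Å at the transition state and an N6-N1 bond order of 0.46. Along the azide chain you meet a C8-N3 bond order of 1.21 and an N5-N1 bond order of 2.08. For comparison, the new bond ends with N6-N1 at 1.35 Å at the product end of the path. As to the forming bond, the blind forecast of 1.95 Å for N6-N1 at the transition state was exactly right, which counts as a hit.

How far has that bond come? N6-N1 stands at 38% of its change in bond order, and the transition state is early. Is there anything on the way between the two ends? The path has a single stage.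

So how high is the climb? For the energies, the level is ωB97M-V/def2-TZVP//B3LYP-D3(BJ)/def2-SVP in the gas phase, the energies are given in free energy (low modes after Grimme, 1 M) and a barrier is counted from the reactant at its lowest located minimum, unless something else is named. The calculation gives a barrier of 23.4 kcal/mol in free energy (low modes after Grimme, 1 M) above the reactant at its lowest located minimum at ωB97M-V/def2-TZVP//B3LYP-D3(BJ)/def2-SVP in the gas phase. The blind forecast of 23.0 kcal/mol for the barrier in free energy (low modes after Grimme, 1 M) above the reactant at its lowest located minimum at ωB97M-V/def2-TZVP//B3LYP-D3(BJ)/def2-SVP in the gas phase was 0.4 kcal/mol too low, which counts as a hit.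

Does the medium touch that climb? Take acetonitrile: at B3LYP-D3(BJ)/def2-SVP, in electronic energy, the SMD (solvation model based on density) continuum model of acetonitrile in place of the gas phase lowers the barrier, counted from the reactant at its lowest located minimum, by 2.9 kcal/mol.

And where does the step end? You arrive at a reaction energy that comes to 1.2 kcal/mol in free energy (low modes after Grimme, 1 M) between the reactant and the product, each at its lowest located minimum at ωB97M-V/def2-TZVP//B3LYP-D3(BJ)/def2-SVP in the gas phase.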